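In the ketone `Cc1ccc([C:1](C(F)(F)F)=[O:5])cc1`, the carbonyl carbon C1 carries a trifluoromethyl group and a benzene ring with a methyl group para to C1, and C1 is double-bonded to O5. In the amine borane `[BH3-:7][NH3+:6]`, boron B7 and nitrogen N6 are bonded directly to each other; B7 holds three hydrogens, among them H7, and N6 holds three hydrogens, among them H6. The two hydrogens that move therefore start on different atoms of the same B7-N6 unit. The reaction as drawn is `[BH3-:7][NH3+:6].Cc1ccc([C:1](C(F)(F)F)=[O:5])cc1>>[BH2:7][NH2:6].Cc1ccc([C@@H:1](C(F)(F)F)[OH:5])cc1`. As drawn, from left to right, this step is a transfer of two hydrogens from an amine borane to a carbonyl group. Reading the two sides against each other, two bonds must form, H6-O5 and H7-C1, and two must break, H6-N6 and B7-H7. H6 thus moves from nitrogen to oxygen and H7 from boron to carbon, so both hydrogens end on the atoms of the former carbonyl group. C1-O5 drops to a single bond. C1 bears three neighbours in the ketone and four in `Cc1ccc([C@H](O)C(F)(F)F)cc1`, with the former H7 as the new one. In `[BH2:7][NH2:6]`, B7 and N6 stay bonded to each other and keep two hydrogens each.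

Two conventions serve from here on. By bond order is meant the Wiberg bond order in the IAO basis, by charge the IAO charge. Energies are given in electronic energy at B3LYP-D3(BJ)/def2-SVP in the gas phase, unless something else is named, and a barrier is counted from the complex of the two partners.

Where, along the stretch in which H6 and H7 shift between their atoms, does the transition state lie? The transition state comes at 43% of the stretch of the path in which the bonds change. Judged by how far the bond changes have come, the transition state is early, and the path has a single stage. The atoms to watch at this saddle point are H6 and H7. At 43% of the stretch of the path in which the bonds change the electronic energy at B3LYP-D3(BJ)/def2-SVP in the gas phase is 8.7 kcal/mol above the complex of the two partners, with H6-O5 at 1.42 Å (bond order 0.25), H7-C1 at 1.42 Å (0.39), H6-N6 at 1.12 Å (0.64), B7-H7 at 1.36 Å (0.52). The climb to this saddle point amounts to an 8.7 kcal/mol barrier in electronic energy above the complex of the two partners at B3LYP-D3(BJ)/def2-SVP in the gas phase. Beside it stands an 11.6 kcal/mol barrier in electronic energy above the complex of the two partners at ωB97M-V/def2-TZVP//B3LYP-D3(BJ)/def2-SVP in the gas phase.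

How do the two bonds at H6 compare at this point, the new one to O5 and the old one to N6? At the transition state, H6-O5 and H6-N6 are about equally far along. And along the whole path, do H6-O5 and H6-N6 change together or one after the other? Along the path H6-O5 and H6-N6 change together. In the calculation, H6-O5 is half changed at 51% of the stretch of the path in which the bonds change, and H6-N6 is half changed at 51% of that stretch. What of the bond that H7 leaves, set against H6-N6 at the transition state? At the transition state, H6-N6 is less advanced than B7-H7. And where do the two bonds at H7 stand along the path? B7-H7 is half changed at 45% of the stretch of the path in which the bonds change, and H7-C1 is half changed at 46% of that stretch.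

Next, the bonds at O5 and C1 are read once more. At 99% of the stretch of the path in which the bonds change the electronic energy at B3LYP-D3(BJ)/def2-SVP in the gas phase is 11.8 kcal/mol below the complex of the two partners, with H6-O5 at 0.98 Å (bond order 0.79), H7-C1 at 1.11 Å (0.84), H6-N6 at 1.93 Å (0.08), B7-H7 at 1.86 Å (0.07). At 99% of that stretch the path is not yet at its end: the energy there lies 7.4 kcal/mol above the minimum at the product end of the path. The step as a whole comes to a reaction energy of -19.2 kcal/mol in electronic energy between the minima at the two ends of the path at B3LYP-D3(BJ)/def2-SVP in the gas phase.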